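Bonds to make and break, named by their atom labels, come straight from the drawing: `COC(=O)CN1[CH2:1][CH:7]=[CH:5][CH2:6]1>>COC(=O)Cn1[cH:1][cH:7][cH:5][cH:6]1.[H][H]`. The step drawn here, read from left to right, is a loss of dihydrogen from a five-membered ring (a 1,4-elimination across the ring). H1-H6 is the one new bond, and H1-C1 and C6-H6 are the two bonds that break. The starting material, `COC(=O)CN1[CH2:1][CH:7]=[CH:5][CH2:6]1`, is a five-membered ring of one nitrogen and four carbons. Going round the ring from the nitrogen, the carbons are C1, C7, C5 and C6, and C6 is bonded to the nitrogen again. C1 and C6 are therefore the two ends of a four-carbon chain, and both are bonded to the nitrogen. Each of these two carbons bears two hydrogens as drawn: C1 has H1 and one unnamed hydrogen, and C6 has H6 and one unnamed hydrogen. C7 and C5 are joined by the ring's one carbon-carbon double bond, and each of them bears one hydrogen, which stays in place in this step. The nitrogen has three single bonds and no hydrogen: two bonds lie in the ring and the third leads to the side chain. That side chain is a methylene group joined to a methyl ester. No bond of the side chain stands among those that change, and no atom in the drawing has a formal charge. One molecule stands on the left of the arrow and two on the right. The ring product is `COC(=O)Cn1[cH:1][cH:7][cH:5][cH:6]1`, a pyrrole ring with the same side chain on its nitrogen: C1-C7 rises to a double bond, C5-C6 rises to a double bond, and C7-C5 drops to a single bond. C1 and C6 now bear one hydrogen each. H1 and H6 leave the ring as `[H][H]`.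

B3LYP-D3(BJ)/def2-SVP for energies, geometries and harmonic frequencies alike, an ideal gas at 298.15 K and 1 atm; in this class one molecule passes through the saddle point, and barriers count from the reactant at its lowest located minimum. The Gibbs free energy of activation is the electronic barrier plus the changes in zero-point energy and thermal enthalpy, plus the entropy term, which is minus the temperature times the change in entropy. A correction of -4.0 kcal/mol leads from 47.9 kcal/mol in electronic energy to 43.9 kcal/mol in free energy. Four in five of 159 counted reactions of the class show a correction from -4.8 kcal/mol to -3.7 kcal/mol, median -4.1 kcal/mol; here it lies inside that range. Among these reactions a correction of -4.1 kcal/mol brought the electronic barrier to the one in free energy, within a margin of 0.7 kcal/mol, in at least four cases in five. What the median correction gives here, 43.8 kcal/mol, misses the computed 43.9 kcal/mol by 0.1 kcal/mol: inside the margin.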